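`COC(=O)C[N+:2](=[CH2:8])[O-:5].c1cc(C[C:3]#[CH:6])co1`

Both reactions share one partner, `[CH:6]#[C:3]Cc1ccoc1`, and one reacting unit on the other molecule. In the partner, C3 and C6 are the two carbons of the triple bond: C6 is the terminal carbon, and C3 carries the methylene link to the furan ring. In the other molecule, a methylene end, C8, is double-bonded to the positively charged N2, and N2 also bears the negatively charged O5. Drawn with labels for the (methoxycarbonyl)methyl member, the reaction is `COC(=O)C[N+:2](=[CH2:8])[O-:5].c1cc(C[C:3]#[CH:6])co1>>COC(=O)C[N:2]1[CH2:8][CH:6]=[C:3](Cc2ccoc2)[O:5]1`. In both reactions C8-C6 and O5-C3 form, C8-N2 drops to a single bond, C3-C6 drops to a double bond, and a ring of five atoms closes through N2, C8, C6, C3 and O5.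

One thing differs, the group on N2. It is (methoxycarbonyl)methyl in `[CH2:8]=[N+:2]([O-:5])CC(=O)OC` and phenyl in `[CH2:8]=[N+:2]([O-:5])c1ccccc1`. N2 takes no new bond partner of its own, yet it stands directly beside C8 and O5, and each of those atoms takes one. The group therefore sits next to both bond-forming ends, one atom removed from each. What does this change do to the barrier? And what does it do at the transition state?

The level is ωB97M-V/def2-TZVP//B3LYP-D3(BJ)/def2-SVP in the gas phase, the energies are given in electronic energy and a barrier is counted from the separated molecules, unless something else is named. In the calculation, from the phenyl member to the (methoxycarbonyl)methyl member the barrier in electronic energy above the separated molecules at ωB97M-V/def2-TZVP//B3LYP-D3(BJ)/def2-SVP in the gas phase goes up by 1.2 kcal/mol, from 7.1 kcal/mol to 8.3 kcal/mol.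

Now to each member's transition state, where charges are IAO charges and bond orders are Wiberg bond orders in the IAO basis, at B3LYP-D3(BJ)/def2-SVP. C8 and O5 are both bonded to N2, and each is one end of a new bond. How much of its change in bond order has C8-C6 made in each member? How much has O5-C3 made? And what charges do C8, O5, C6 and C3 carry in the two members? In the computed structures, the two members are about the same in the share of its change in bond order that C8-C6 has made, the share of its change in bond order that O5-C3 has made, the charge on C8, the charge on O5, the charge on C6 and the charge on C3, all at the transition state. Placed along the path, the transition state is early in both members.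

Each member then closes its ring, giving `COC(=O)CN1CC=C(Cc2ccoc2)O1` with the (methoxycarbonyl)methyl group and `C1=C(Cc2ccoc2)ON(c2ccccc2)C1` with the phenyl group. At the end of the step, the reaction energy in electronic energy between the separate, relaxed molecules of the two sides at ωB97M-V/def2-TZVP//B3LYP-D3(BJ)/def2-SVP in the gas phase for the phenyl member, -57.6 kcal/mol, and that for the (methoxycarbonyl)methyl member, -56.8 kcal/mol, are about the same.

The barrier has a second reading, where the barrier in electronic energy above the separated molecules at B3LYP-D3(BJ)/def2-SVP in the gas phase for the phenyl member, 1.6 kcal/mol, and that for the (methoxycarbonyl)methyl member, 1.6 kcal/mol, are about the same.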